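`C/[C:3](N)=[C:1](/N)[CH:9]=[C:8](N)N`

A: Start with the groups. C3 carries a methyl group and an amino group, C1 carries one amino group, C8 carries two amino groups, and C9, between C1 and C8, carries a hydrogen.

B: And the reaction as drawn?

A: It runs `C/[C:3](N)=[C:1](/N)[CH:9]=[C:8](N)N>>C[C@@:3]1(N)[C:8](N)(N)[CH:9]=[C:1]1N`.

B: Which bonds must change?

A: C3 and C8 are the two ends of the diene, and the new bond C8-C3 forms between them. C1-C3 drops to a single bond. C1-C9 rises to a double bond. C8-C9 drops to a single bond.

B: What does the product look like around those atoms?

A: The product as drawn holds a four-membered ring. C3 keeps its methyl and amino groups, C1 keeps its amino group, and C8 keeps both of its amino groups as a saturated carbon. C9 stays between C1 and C8 in the ring.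

B: What would one expect from these structures alone?

A: The forecaster reasoned that this was a thermal electrocyclic closure with no intermediate. It reasoned that such a step should pass through a single transition state, so that the path would run in one stage.

B: And where would that transition state sit?

A: The forecaster argued that the amino groups in the open form would all be conjugated with the double bonds. It expected the closure to take C8 and C3 out of that conjugation. The forecaster thought the small ring would add its own cost, so the product should be less stable than the reactant. The forecaster inferred a late transition state from that uphill closure, with the C8-C3 distance already short and the ring largely formed.

B: And the height of the barrier?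

A: The forecaster thought a plain diene closure would have a high barrier. It expected the amino groups at the ends to bring that barrier down, and it put a figure on the result.

B: Then to the path. What should we watch?

A: The new bond C8-C3 is the one to watch. First the terms: unless something else is named, an energy here is an electronic energy at B3LYP-D3(BJ)/def2-SVP in the gas phase, and a barrier is counted from the minimum at the reactant end of the path. By bond order is meant the Wiberg bond order in the IAO basis, by charge the IAO charge.

B: Where do the atoms stand near the start of the stretch?

A: At 2% of the stretch of the path in which the bonds change the electronic energy at B3LYP-D3(BJ)/def2-SVP in the gas phase is 24.2 kcal/mol above the minimum at the reactant end of the path, with C8-C3 at 2.60 Å (bond order 0.09).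

B: Where on that stretch is the saddle point?

A: The transition state lies at 54% of the stretch of the path in which the bonds change. As to its position, the blind forecast that the transition state would be late does not hold: judged by how far the bond changes have come, the transition state is central.

B: How high does it stand?

A: For the climb to it the calculation gives a 36.0 kcal/mol barrier in electronic energy above the minimum at the reactant end of the path at B3LYP-D3(BJ)/def2-SVP in the gas phase. Beside that value stands a 36.8 kcal/mol barrier in electronic energy above the minimum at the reactant end of the path at ωB97M-V/def2-TZVP//B3LYP-D3(BJ)/def2-SVP in the gas phase. On the height, the blind forecast of 33.0 kcal/mol for the barrier in electronic energy above the minimum at the reactant end of the path at B3LYP-D3(BJ)/def2-SVP in the gas phase lies 3.0 kcal/mol under the calculated value.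

B: How many stages does the path have?

A: The blind forecast that the path would run in one stage holds: the path runs in one stage.

B: The next point on the path, then: what has become of C8-C3?

A: At 73% of the stretch of the path in which the bonds change the electronic energy at B3LYP-D3(BJ)/def2-SVP in the gas phase is 31.7 kcal/mol above the minimum at the reactant end of the path, with C8-C3 at 1.91 Å (bond order 0.66). The point at 73% of that stretch is not the path's end: its energy stands 15.5 kcal/mol above the minimum at the product end of the path. The step carries a reaction energy in electronic energy between the minima at the two ends of the path at B3LYP-D3(BJ)/def2-SVP in the gas phase that comes to 16.2 kcal/mol.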